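Start with what sits on and next to the reacting atoms in the drawing: `C[C:7](=O)[O:5]/[CH:3]=[CH:9]\[CH:6]=[N:1]\Cc1ccccc1>>C[C:7](=O)[N:1](Cc1ccccc1)/[CH:6]=[CH:9]\[CH:3]=[O:5]`. The step drawn here, read from left to right, is a 1,5-shift of an acyl group from oxygen to nitrogen.

The left-hand molecule holds an enol acetate and an imine in one chain. The acetyl carbon C7 carries a methyl group and a carbonyl oxygen, and a single bond joins it to O5. O5 sits on C3, one end of the C3-C9 double bond, and a single bond joins C9 to C6, the imine carbon. N1, at the other end of the N1-C6 double bond, carries the benzyl group. Three carbons, C3, C9 and C6, lie between O5 and N1, and O5 and C6 are drawn cis across the C3-C9 double bond.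

The right-hand molecule is an amide with an aldehyde at the end of its chain. N1 carries the acetyl group beside the benzyl group, and O5 is the aldehyde oxygen on C3. C3 and N1 are drawn cis across the C6-C9 double bond.

At the acyl carbon, one bond forms and one breaks: N1-C7 forms and O5-C7 breaks. Along the chain, C3-O5 rises to a double bond and C9-C3 drops to a single bond. C6-C9 rises to a double bond and N1-C6 drops to a single bond.

The level is B3LYP-D3(BJ)/def2-SVP in the gas phase, for geometries and harmonic frequencies too; throughout this class one molecule becomes another; for both reaction energies the reactant side's energy is taken off the product side's: a difference between the reactant and the product, each at its lowest located minimum. In electronic energy the reaction energy is -8.5 kcal/mol, with zero-point energy -7.8 kcal/mol: this step's correction comes to +0.7 kcal/mol. The correction is a change in zero-point energy, the energy that every vibration keeps even at absolute zero: as many molecules leave as entered, and what changes is how stiff the vibrations are. Whatever the class, over 14,077 computed steps in which one molecule becomes another, the largest with 26 non-hydrogen atoms, around a median of 0.0 kcal/mol, four in five of the corrections lie from -0.9 kcal/mol to +1.8 kcal/mol; where no class is known, nothing is added to the electronic reaction energy; keep a margin of 1.8 kcal/mol. In this one class 156 steps are counted: median correction +0.8 kcal/mol, four fifths of them between +0.3 kcal/mol and +1.3 kcal/mol; this step's own correction lies inside that range. With the class known, add 0.8 kcal/mol to a further step's electronic reaction energy to get the one with zero-point energy, with a margin of 0.5 kcal/mol (how far that range reaches from its median); such a margin covers the correction alone and says nothing of how accurate either reaction energy is. Here the rule by the count of molecules leaves -8.5 kcal/mol as it stands, and the calculation gives -7.8 kcal/mol: a gap of 0.7 kcal/mol, inside that rule's margin of 1.8 kcal/mol. Worked with the class's median, -8.5 kcal/mol plus 0.8 kcal/mol comes to -7.7 kcal/mol, 0.1 kcal/mol from the computed -7.8 kcal/mol, inside the class's margin of 0.5 kcal/mol; here the class's rule comes nearer.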